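`C[C@:3]1([N+](=O)[O-])[CH:4]=[CH:6][CH2:7]1>>C/[C:3]([N+](=O)[O-])=[CH:4]\[CH:6]=[CH2:7]`

`CC(C)(C)O[C@:3]1(C)[CH:4]=[CH:6][CH2:7]1>>CC(C)(C)O/[C:3](C)=[CH:4]/[CH:6]=[CH2:7]`

One class holds both reactions shown: taken from left to right as drawn, either one is an electrocyclic ring opening of a cyclobutene.

One swap separates the two structures: the nitro member carries a nitro group where the tert-butoxy member carries a tert-butoxy group. On the left-hand side of each reaction stands a four-membered ring with one double bond. In that ring, C3 bears the methyl group and the swapped group, C4 and C6 are the doubly bonded pair, and C7 is the methylene carbon joined to both C6 and C3. On the right-hand side stands an open-chain diene, with its atoms running C3, C4, C6, C7. C3-C7 breaks, and the ring is gone. C3-C4 rises to a double bond. C6-C7 rises to a double bond. C4-C6 drops to a single bond. The swapped group sits directly on an atom whose bonds change. On the left, C3 is one end of the ring bond that breaks, and the group stands on it, attached through nitrogen in the nitro member and through oxygen in the tert-butoxy member. On the right, the group stands on C3 again, now at the end of the diene, on one carbon of the new C3-C4 double bond.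

The structures of reactants and products were optimised once, in the gas phase, and both media use them; either member's reaction energy is a difference between the reactant and the product, each at its lowest located minimum: right-hand side less left-hand side; neither the kind of energy nor the level changes: each number is an electronic reaction energy at B3LYP-D3(BJ)/def2-SVP; lower means more negative or less positive, and a lower member is named only where the two differ by more than 1.0 kcal/mol.

Taken in the gas phase, the reaction energy is -13.5 kcal/mol in the nitro member's case and -17.7 kcal/mol in the tert-butoxy member's; the difference comes to 4.2 kcal/mol, and the lower value belongs to the tert-butoxy member.

For the reaction energy in a conductor-like polarizable continuum model of toluene the calculation returns -13.8 kcal/mol for the nitro member and -18.3 kcal/mol for the tert-butoxy member; the tert-butoxy member's reaction energy is the lower of the two, by 4.5 kcal/mol.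

Subtracting the nitro member's reaction energy from the tert-butoxy member's gives the energy of a formal exchange: the tert-butoxy member's reaction forwards, the nitro member's backwards.

Putting the conductor-like model of toluene in place of the gas phase shifts the nitro member's reaction energy by -0.3 kcal/mol and the tert-butoxy member's by -0.6 kcal/mol; that takes the difference from -4.2 kcal/mol to -4.5 kcal/mol: a change of 0.3 kcal/mol.

For 177 pairs from 120 reactions of the class, one reaction energy shifts by 0.4 kcal/mol and a pair's difference by 0.2 kcal/mol (median sizes); in eight pairs out of ten the difference changes by 0.4 kcal/mol at most; a lower member is named in the gas phase in 114 pairs; in the conductor-like model of toluene that member stays lower in 108, gives way in none, and the call is too close in 6; this pair was itself counted.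

For a pair of the class that was not counted, the difference in the gas phase is kept as the estimate in the conductor-like model of toluene, with 0.4 kcal/mol either way covering eight cases out of ten; the lower member stays the lower in 108 of 114 pairs that can be ranked; the 0.2 kcal/mol of a difference compares with 0.4 kcal/mol for a reaction energy on its own: at least double; the accuracy of the continuum model is not what these counts test.

In this pair the difference changes by 0.3 kcal/mol, within the rule's 0.4 kcal/mol; and the tert-butoxy member keeps the lower reaction energy from the gas phase to the conductor-like model of toluene.

How often such an estimate holds was counted on some computed cases of the class; for further cases it may hold less often.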